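`C=C/[CH:5]=[C:9]([Si](C)(C)C)\[CH:2]=[CH:1]/[CH3:8]>>C=C[CH2:5]/[C:9]([Si](C)(C)C)=[CH:2]\[CH:1]=[CH2:8]`

`C=C/[CH:5]=[C:9](CC)\[CH:2]=[CH:1]/[CH3:8]>>C=C[CH2:5]/[C:9](CC)=[CH:2]\[CH:1]=[CH2:8]`

The two reactions shown share their class: either one, taken from left to right as drawn, is a [1,5]-sigmatropic hydrogen shift.

Both reactions are built on the same open chain of seven carbons: C8 at one end, then C1, C2, C9 and C5, then a vinyl group. On the left-hand side of the trimethylsilyl member and of the ethyl member stands a triene: C8 is a methyl carbon holding H8, and double bonds lie at C1-C2 and C9-C5, with the vinyl double bond beyond C5. On the right-hand side stands a diene carrying a separate vinyl group: C8 is a methylene end, and C5 is a methylene carbon between C9 and the vinyl group.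

The bond H8-C5 forms, and the bond H8-C8 breaks. C8-C1 rises to a double bond, and C2-C9 rises to a double bond. C1-C2 drops to a single bond, and C9-C5 drops to a single bond.

The one change from member to member is the group on C9: a trimethylsilyl group, bound through silicon, in the trimethylsilyl member, and an ethyl group, bound through a methylene carbon, in the ethyl member. On each side that group sits directly on C9, an atom whose bonds change, and C9 stands next to C5, the carbon that takes up H8.

A reaction energy is, for both members, the difference between the reactant and the product, each at its lowest located minimum, left-hand side subtracted from right-hand side; what is compared throughout is the electronic reaction energy in the gas phase; which member has the lower, that is the more negative, reaction energy is said only for differences above 1.0 kcal/mol; at neither level is a structure relaxed again: reactants and products stand as optimised at B3LYP-D3(BJ)/def2-SVP.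

The trimethylsilyl member has a reaction energy of 5.4 kcal/mol at M06-2X/def2-TZVP, the ethyl member one of 3.9 kcal/mol; the ethyl member's reaction energy is the lower of the two, by 1.5 kcal/mol.

At ωB97M-V/def2-TZVP, 4.9 kcal/mol is computed as the reaction energy of the trimethylsilyl member, 3.3 kcal/mol as that of the ethyl member; the ethyl member's reaction energy is the lower of the two, by 1.6 kcal/mol.

The difference, the ethyl member's reaction energy less the trimethylsilyl member's, is what a formal exchange would cost or give: the ethyl member's reaction forwards together with the trimethylsilyl member's backwards.

On going from M06-2X/def2-TZVP to ωB97M-V/def2-TZVP the reaction energy of the trimethylsilyl member shifts by -0.5 kcal/mol, the one of the ethyl member by -0.6 kcal/mol; the difference reads -1.5 kcal/mol at M06-2X/def2-TZVP and -1.6 kcal/mol at ωB97M-V/def2-TZVP and so changes by 0.1 kcal/mol.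

For this class the count runs over 146 pairs, which draw on 105 reactions: this change of level shifts a reaction energy by 0.6 kcal/mol and the difference within a pair by 0.2 kcal/mol, median sizes; in eight pairs out of ten the difference changes by at most 0.6 kcal/mol; ranking is possible at M06-2X/def2-TZVP for 65 pairs: at ωB97M-V/def2-TZVP the ranking comes out the same in 63, opposite in none, too close to call in 2; this pair was itself counted.

For one more pair from the class, take the difference as it stands at M06-2X/def2-TZVP and use that value at ωB97M-V/def2-TZVP: eight pairs out of ten stay within 0.6 kcal/mol; the ranking is kept in 63 of 65 ranked pairs; for a single reaction energy the median shift is 0.6 kcal/mol, two times the difference's 0.2 kcal/mol or more; agreement between the two settings is counted; the accuracy of either level is a separate matter.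

This pair: a change of 0.1 kcal/mol in the difference, within the 0.6 kcal/mol that covers eight pairs in ten; the ranking is the same both times: the ethyl member lies lower at M06-2X/def2-TZVP and at ωB97M-V/def2-TZVP.

How often such an estimate holds was counted on some computed cases of the class; for further cases it may hold less often.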